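`CC(C)[C:4]#[N+:1][O-:6].C/[CH:5]=[CH:9]/C=O>>CC(C)[C:4]1=[N:1][O:6][C@@H:5](C)[C@@H:9]1C=O`

`CC(C)[C:4]#[N+:1][O-:6].CO/[CH:9]=[CH:5]/C>>CO[C@H:9]1[C:4](C(C)C)=[N:1][O:6][C@@H:5]1C`

Each of the two reactions drawn here, read from left to right, is a 1,3-dipolar cycloaddition of a nitrile oxide to an alkene.

The single change between the two drawings sits on C9 of the alkene: the formyl member carries a formyl group there, and the methoxy member carries a methoxy group. The rest of the drawing is shared. The nitrile oxide is the same in both, a short chain of C4, N1 and O6 with an isopropyl group on C4, a formal plus charge on N1 and a formal minus charge on O6. The alkene partner has the double bond C9-C5, drawn trans, with a methyl group on C5. In the formyl member this partner is an aldehyde, joined to C9 through the carbonyl carbon; in the methoxy member it is an enol ether, joined to C9 through oxygen. In both reactions two new bonds form, C4-C9 and O6-C5, and nothing is drawn as breaking. C4-N1 drops to a double bond and C9-C5 drops to a single bond. C9 gains a bond, so the changed group stands directly on a reacting carbon. Each product is a five-membered ring of C4, N1, O6, C5 and C9, and every substituent stays on its own atom.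

A gap is called only where it is larger than 1.0 kcal/mol; the zero of both barriers is the separated molecules; all barriers here are electronic energies from one level, B3LYP-D3(BJ)/def2-SVP; the energies in both media rest on the geometries optimised in the gas phase.

In the gas phase the calculation gives 4.6 kcal/mol for the formyl member and 11.4 kcal/mol for the methoxy member; the formyl member's is the lower by 6.8 kcal/mol.

In a conductor-like polarizable continuum model of acetonitrile the barrier is 8.0 kcal/mol for the formyl member and 13.6 kcal/mol for the methoxy member; the gap is 5.6 kcal/mol, and the lower barrier is the formyl member's.

The barriers move by +3.4 kcal/mol for the formyl member and by +2.2 kcal/mol for the methoxy member between the gas phase and the conductor-like model of acetonitrile; taken as the methoxy member's barrier less the formyl member's, the gap is +6.8 kcal/mol in the gas phase and +5.6 kcal/mol in the conductor-like model of acetonitrile, a move of 1.2 kcal/mol.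

Among 781 counted pairs that 884 reactions of the class form, barriers move by 1.6 kcal/mol in the median, gaps by 0.3 kcal/mol, each taken without its sign; in eight of ten pairs the gap moves by 0.7 kcal/mol at most; 445 of the pairs have a gap that is called in the gas phase: in the conductor-like model of acetonitrile the order is kept in 388 of these, turned round in 1 and too close to call in 56; the count takes in this pair too.

Turning to a further pair of the class, the estimate of the gap in the conductor-like model of acetonitrile is the gap in the gas phase, to within 0.7 kcal/mol in eight cases of ten; against a gap's 0.3 kcal/mol, a barrier's own median move is 1.6 kcal/mol: twice as much or more; what is counted is what the change of medium does to a pair's gap, not the error of the continuum model.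

This pair's gap moves by 1.2 kcal/mol, beyond the allowance of 0.7 kcal/mol; the formyl member has the lower barrier in the gas phase and in the conductor-like model of acetonitrile alike: the order holds.

How often such an estimate holds was counted on some computed cases of the class; for further cases it may hold less often.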